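Let me read the drawing first: `CCO[C@]1(C)C[C@@H:9]2[C:2](=O)[O:3][C@H:1]1[CH:6]=[CH:5]2>>O=[C:2]=[O:3].CCO[C@]1(C)C[CH:9]=[CH:5][CH:6]=[CH:1]1`. I go atom by atom. C1 carries the ester oxygen O3. C1 also stands next to the ring carbon that bears the ethoxy group and the methyl group. C9 carries the carbonyl carbon C2 and stands next to a methylene group. C5 and C6 share the one double bond of the ring. C6 is joined to C1, and C5 is joined to C9. So C2 and O3 form a bridge from C9 to C1.

Now the bonds. C9-C2 breaks. C1-O3 breaks. That sets C2 and O3 free as carbon dioxide. O3-C2 gains double-bond character. C9-C5 rises to a double bond, C6-C1 rises to a double bond, and C5-C6 drops to a single bond. That is my map.

The step drawn here, read from left to right, is a retro-Diels-Alder loss of carbon dioxide from the bicyclic adduct of a 2-pyrone and an alkene.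

Next comes the expectation from the structures alone. The forecaster reasoned that stretching C1-O3 would place positive character on C1. It thought the allylic system and the nearby ether oxygen could tolerate that. It reasoned that O3 would gain electron density for the carbonyl on C2 to accept. The forecaster judged that C9-C2 would give less favourable charge separation. It concluded that C1-O3 would lengthen ahead of C9-C2. Both cleavages should share one energetic event, with no distinct intermediate. The forecaster argued that both bonds must stretch considerably before the diene and carbon dioxide gain their stabilization. It inferred a transition state sitting centrally along the path. The forecaster reasoned that a step like this needs real heating. It judged the height of the barrier from that.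

Now I walk the path. Energies are given in electronic energy at B3LYP-D3(BJ)/def2-SVP in the gas phase and a barrier is counted from the minimum at the reactant end of the path, unless something else is named. Charges are IAO charges and bond orders are Wiberg bond orders in the IAO basis.

The pair I watch is C1-O3 and C9-C2. 51% of the way along the stretch of the path in which the bonds change, the electronic energy at B3LYP-D3(BJ)/def2-SVP in the gas phase lies 33.4 kcal/mol above the minimum at the reactant end of the path; C9-C2 measures 1.79 Å (bond order 0.59), C1-O3 measures 2.17 Å (0.28).

Where does the transition state lie? The transition state lies at 53% of the stretch of the path in which the bonds change. The blind forecast that the transition state would be central holds: early or late is judged here by the bond orders: on average the two breaking bonds have come 55% of their way at the transition state (early under 40%, late over 60%), which makes it central; the place on the way, in per cent of the stretch, is a second measure.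

Do C1-O3 and C9-C2 change together or one after the other? The blind forecast that C1-O3 would change before C9-C2 along the path holds: along the path C9-C2 lags behind C1-O3. C1-O3 reaches half of its change at 39% of the stretch of the path in which the bonds change, and C9-C2 reaches half of its change at 59% of that stretch.

How many stages does the path have? The blind forecast that the path would run in one stage holds: the path runs in one stage.

How high is the climb? The calculation gives a 40.6 kcal/mol barrier at ωB97M-V/def2-TZVP//B3LYP-D3(BJ)/def2-SVP in the gas phase, in electronic energy, above the minimum at the reactant end of the path. Along the path itself I have a 33.5 kcal/mol barrier at B3LYP-D3(BJ)/def2-SVP in the gas phase, in electronic energy, above the minimum at the reactant end of the path. The blind forecast of 32.0 kcal/mol for the barrier in electronic energy above the minimum at the reactant end of the path at B3LYP-D3(BJ)/def2-SVP in the gas phase proved 1.5 kcal/mol too low, which counts as a hit.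

I return to C9-C2 and C1-O3 at the next point. 73% of the way along the stretch of the path in which the bonds change, the electronic energy at B3LYP-D3(BJ)/def2-SVP in the gas phase lies 27.3 kcal/mol above the minimum at the reactant end of the path; C9-C2 measures 2.06 Å (bond order 0.27), C1-O3 measures 2.31 Å (0.09).

At 73% of that stretch the path is not yet at its end: the energy there lies 38.0 kcal/mol above the minimum at the product end of the path. The balance of the step is a -10.7 kcal/mol reaction energy at B3LYP-D3(BJ)/def2-SVP in the gas phase, in electronic energy, between the minima at the two ends of the path.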